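Student: In what order do the bonds change when these two molecules exchange partners, and how high is the climb?

Start with what the drawings show. One molecule is `N[CH:2]=[O:3]`: C2 carries an amino group and a hydrogen, and it is doubly bonded to O3. The other is `C=[CH:4][O:7]N`: C4 is one end of a vinyl group, it is singly bonded to O7, and O7 in turn carries an amino group. The product is `C=[CH:4][O:3][C@H:2](N)[O:7]N`. Reading from one side to the other, O7-C2 forms, C4-O3 forms, and C4-O7 breaks, while C2-O3 drops to a single bond. The vinyl carbon is thus passed from one oxygen to the other, and C2 ends with four single bonds. The reacting atoms C2, O3, C4 and O7 make a ring of four atoms at the transition state.

What would one say from the structures alone? A forecaster who saw no numbers reasoned that a four-centre exchange of this sort should be costly. The forecaster argued that the amino group on C2 would push electron density toward O3 and make it the attacking atom, and that the amino group on O7 would make that oxygen the one to leave. It reasoned that substitution at a vinylic carbon should go by addition and then elimination, so O3 was expected to bind to C4 before O7 let go. The forecaster concluded that two such separated events would give a path in two stages over one barrier. It also expected a transition state close to the product in shape, with the bond from C4 to O7 already largely gone.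

Now walk the path. Two conventions are needed: bond orders are Wiberg bond orders in the IAO basis, and what follows is electronic energy at B3LYP-D3(BJ)/def2-SVP in the gas phase wherever nothing else is named, with each barrier counted from the complex of the two partners.

Look at the three changing bonds of the four-atom ring at a point on the reactant side: 26% into the stretch of the path in which the bonds change, the electronic energy at B3LYP-D3(BJ)/def2-SVP in the gas phase stands at 42.8 kcal/mol above the complex of the two partners; O7-C2 is 1.89 Å long (bond order 0.24), C4-O3 is 2.09 Å long (0.11), C4-O7 is 1.50 Å long (0.88).

Next, ask where the top lies and what it costs. The transition state lies at 55% of the stretch of the path in which the bonds change. There the calculation gives a barrier of 66.6 kcal/mol in electronic energy above the complex of the two partners at B3LYP-D3(BJ)/def2-SVP in the gas phase. Re-evaluating the energy on the same geometries yields a barrier of 66.2 kcal/mol in electronic energy above the complex of the two partners at ωB97M-V/def2-TZVP//B3LYP-D3(BJ)/def2-SVP in the gas phase. On the height of the climb, the blind forecast of 47.0 kcal/mol for the barrier in electronic energy above the complex of the two partners at B3LYP-D3(BJ)/def2-SVP in the gas phase came out 19.6 kcal/mol too low.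

How do the two bonds at C4 stand at the top? At the transition state, C4-O7 and C4-O3 are about equally far along. As for the position of the top, the blind forecast that the transition state would be late does not hold: judged by how far the bond changes have come, the transition state is central.

Then the sequence at the vinyl carbon over the whole stretch. The forecast that C4-O3 would change before C4-O7 along the path does not hold: along the path C4-O7 and C4-O3 change together. Concerning the number of stages: the forecast that the path would run in two stages does not hold: the path has a single stage.

Finally, look at the same three bonds near the product end, where C2 has its new oxygen neighbour and C4 has changed hands: 96% into the stretch of the path in which the bonds change, the electronic energy at B3LYP-D3(BJ)/def2-SVP in the gas phase stands at 33.5 kcal/mol above the complex of the two partners; O7-C2 is 1.44 Å long (bond order 0.90), C4-O3 is 1.43 Å long (0.95), C4-O7 is 2.13 Å long (0.06).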